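`CC[C:6]1=[C:8](C(=O)OC)[C@:1]2(C)[N:5]=[N:11][C@H:9]1[N:2]=[N:4]2`

Look at the two bridgeheads of the left-hand molecule, C1 with its methyl group and C9 with its hydrogen, in the step as drawn: `CC[C:6]1=[C:8](C(=O)OC)[C@:1]2(C)[N:5]=[N:11][C@H:9]1[N:2]=[N:4]2>>CC[c:6]1[cH:9][n:11][n:5][c:1](C)[c:8]1C(=O)OC.[N:2]#[N:4]`. The step drawn here, read from left to right, is a retro-Diels-Alder loss of dinitrogen from the bicyclic adduct of an azine and an alkyne.

What is the molecule on the left? It is a bicycle whose bridgeheads C1 and C9 are linked by three bridges of two atoms each: the carbon pair C8 and C6, the nitrogen pair N5 and N11, and the nitrogen pair N4 and N2. Each bridge carries a double bond as drawn. Which groups stand beside the bridgeheads? C8, bonded to C1, carries a methyl ester group, and C6, bonded to C9, carries an ethyl group.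

What stands on the right? You see two molecules: a six-membered ring of four carbons and two neighbouring nitrogens, and dinitrogen, made up of N2 and N4. Which bonds are gone? Two bonds break, C1-N4 and N2-C9, and each of them joins a bridgehead to the N4-N2 bridge. Which bonds are new? No two atoms that stand apart on the left are bonded on the right. N4-N2, a double bond on the left, rises to a triple bond in dinitrogen. C1-N5, C1-C8, C9-N11 and C9-C6, single bonds on the left, gain double-bond character in the new ring. N11-N5 and C6-C8 are drawn double on the left and as bonds of that ring on the right.

Reaction energies are differences between the separate, relaxed molecules of the two sides; the two levels differ in how the energy is computed, not in the structures: the geometries are those of B3LYP-D3(BJ)/def2-SVP; the energies are electronic, in the gas phase. From B3LYP-D3(BJ)/def2-SVP to B3LYP-D3(BJ)/def2-TZVP this step's reaction energy goes from -55.9 kcal/mol to -60.7 kcal/mol; that is a shift of -4.8 kcal/mol. In this class, with 44 steps counted, the same change of level shifts the reaction energy by -4.2 kcal/mol in the median, by -4.5 kcal/mol to -4.0 kcal/mol in eight of ten; this step, one of those counted, lies under that span. For a further step of this class, take 4.2 kcal/mol off the value at B3LYP-D3(BJ)/def2-SVP, and the result estimates that step's reaction energy at B3LYP-D3(BJ)/def2-TZVP, allowing 0.3 kcal/mol (how far that span reaches from its median); that margin is on the change of level alone. Worked on this step, -55.9 kcal/mol less 4.2 kcal/mol makes -60.1 kcal/mol; the calculation at B3LYP-D3(BJ)/def2-TZVP has -60.7 kcal/mol; the difference, 0.6 kcal/mol, is outside the margin.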